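`COC(=O)c1ccc(/[CH:5]=[CH:2]/[CH2:4][B:3](Cl)Cl)cc1>>COC(=O)c1ccc([C@H:5]([CH:2]=[CH2:4])[B:3](Cl)Cl)cc1`

`C[Si](C)(C)/[CH:5]=[CH:2]/[CH2:4][B:3](Cl)Cl>>C[Si](C)(C)[C@H:5]([CH:2]=[CH2:4])[B:3](Cl)Cl`

One class holds both reactions shown: taken from left to right as drawn, either one is a 1,3-borotropic shift of an allylboron compound.

Both reactions are built on a chain of three carbon atoms, C4, C2 and C5, and a boron atom, B3, that carries two chlorine atoms. On each left-hand side, B3 is bonded to the methylene carbon C4, C4 is singly bonded to C2, and C2 is doubly bonded to C5, the chain end that bears the varied group and one hydrogen. Each right-hand side is an isomer of its left-hand side. In both members, B3-C5 forms and B3-C4 breaks. C4-C2 rises to a double bond, and C2-C5 drops to a single bond. The chain therefore ends in a terminal vinyl unit on the right-hand side, and C5 is a stereocentre there, drawn with one configuration.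

The one group that is changed is the substituent on C5, and it stands on C5 on both sides of each reaction. C5 is thus an atom whose bonds change, and the changed group is attached directly to it. In the 4-(methoxycarbonyl)phenyl member, a ring carbon is bonded to C5, and the ester group stands further off, on the opposite ring carbon. In the trimethylsilyl member, the silicon atom is bonded to C5 and carries three methyl groups.

In the solvent model no structure is relaxed again: reactants and products stand as optimised in the gas phase; lower means further towards the negative; at 1.0 kcal/mol or less apart, two reaction energies are too close to call; the level B3LYP-D3(BJ)/def2-SVP and electronic energy are common to the four reaction energies; a reaction energy is, for both members, the difference between the reactant and the product, each at its lowest located minimum, left-hand side subtracted from right-hand side.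

In the gas phase, 6.2 kcal/mol is computed as the reaction energy of the 4-(methoxycarbonyl)phenyl member, -5.6 kcal/mol as that of the trimethylsilyl member: the trimethylsilyl member is lower in reaction energy by 11.8 kcal/mol.

Taken in a conductor-like polarizable continuum model of acetonitrile, the reaction energy is 6.6 kcal/mol in the 4-(methoxycarbonyl)phenyl member's case and -5.9 kcal/mol in the trimethylsilyl member's; the two differ by 12.5 kcal/mol, with the trimethylsilyl member the lower.

On paper, the trimethylsilyl member's reaction forwards and the 4-(methoxycarbonyl)phenyl member's backwards add up to an exchange, whose energy is the trimethylsilyl member's reaction energy less the 4-(methoxycarbonyl)phenyl member's.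

Between the gas phase and the conductor-like model of acetonitrile the shifts in reaction energy are +0.4 kcal/mol for the 4-(methoxycarbonyl)phenyl member, -0.3 kcal/mol for the trimethylsilyl member; the difference reads -11.8 kcal/mol in the gas phase and -12.5 kcal/mol in the conductor-like model of acetonitrile and so changes by 0.7 kcal/mol.

For 88 pairs from 89 reactions of the class, the median shift of a reaction energy is 0.3 kcal/mol in size, the median change of a difference 0.4 kcal/mol; eight in ten differences change by 0.7 kcal/mol or less; a lower member is named in the gas phase in 69 pairs; in the conductor-like model of acetonitrile that member stays lower in 68, gives way in none, and the call is too close in 1; this pair was itself counted.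

For a pair of the class that was not counted, take the difference as it stands in the gas phase and use that value in the conductor-like model of acetonitrile: eight pairs out of ten stay within 0.7 kcal/mol; the lower member stays the lower in 68 of 69 pairs that can be ranked; for a single reaction energy the median shift, 0.3 kcal/mol, is not above the 0.4 kcal/mol by which a difference changes; the accuracy of the continuum model is not what these counts test.

In this pair the difference changes by 0.7 kcal/mol, within the rule's 0.7 kcal/mol; the ranking is the same both times: the trimethylsilyl member lies lower in the gas phase and in the conductor-like model of acetonitrile.

How often such an estimate holds was counted on some computed cases of the class; for further cases it may hold less often.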